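In `c1csc([C:5]#[N+:2][O-:8])c1.CC(C)[C:7]#[CH:6]>>CC(C)[c:7]1[c:5](-c2cccs2)[n:2][o:8][cH:6]1`, a thiophene ring is attached to C5, the carbon at the end of the chain C5, N2, O8, and an isopropyl group is attached to C7 of the alkyne, whose other end, C6, carries a hydrogen. As drawn, N2 bears a formal positive charge and O8 a formal negative charge. The step drawn here, read from left to right, is a 1,3-dipolar cycloaddition of a nitrile oxide to an alkyne. Two bonds form, C5-C7 and O8-C6, and in the product the two substituted carbons, C5 and C7, stand next to each other in the new ring, while C6 keeps its hydrogen beside O8. At the saddle point the reacting atoms C5, N2, O8, C6 and C7 form a ring of five atoms.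

That saddle point and the minima on both sides were optimised at B3LYP-D3(BJ)/def2-SVP, and each other level named here is a single-point energy on those same geometries. What barrier does each level assign to this saddle point, and what separates each number from the one at the level of the geometry? Unless something else is named, barriers are counted from the separated molecules and given in electronic energy, in the gas phase, at B3LYP-D3(BJ)/def2-SVP.

The dispersion term of that level comes in its own right: at B3LYP-D3(BJ)/def2-SVP, in electronic energy, the D3(BJ) dispersion term lowers the barrier, counted from the separated molecules, by 8.3 kcal/mol. Next comes a change of basis set alone: set against B3LYP-D3(BJ)/def2-SVP, B3LYP-D3(BJ)/6-31G(d)//B3LYP-D3(BJ)/def2-SVP lowers the barrier, counted from the separated molecules, by 2.1 kcal/mol; both barriers are in electronic energy in the gas phase. Three further levels remain, each with another functional. Set against B3LYP-D3(BJ)/def2-SVP, ωB97M-V/def2-TZVP//B3LYP-D3(BJ)/def2-SVP raises the barrier, counted from the separated molecules, by 4.3 kcal/mol; both barriers are in electronic energy in the gas phase. The remaining two levels share one functional and differ in basis set. For the first of these, set against B3LYP-D3(BJ)/def2-SVP, ωB97X-D/6-311+G(d,p)//B3LYP-D3(BJ)/def2-SVP raises the barrier, counted from the separated molecules, by 5.0 kcal/mol; both barriers are in electronic energy in the gas phase. For the second, set against B3LYP-D3(BJ)/def2-SVP, ωB97X-D/def2-SVP//B3LYP-D3(BJ)/def2-SVP raises the barrier, counted from the separated molecules, by 3.9 kcal/mol; both barriers are in electronic energy in the gas phase.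

The barriers themselves come next. With the saddle point and the minima on both sides kept as optimised at B3LYP-D3(BJ)/def2-SVP, the barrier in electronic energy above the separated molecules in the gas phase comes to 10.6 kcal/mol at B3LYP-D3(BJ)/def2-SVP, 18.9 kcal/mol at B3LYP/def2-SVP, 8.5 kcal/mol at B3LYP-D3(BJ)/6-31G(d), 14.9 kcal/mol at ωB97M-V/def2-TZVP, 15.6 kcal/mol at ωB97X-D/6-311+G(d,p) and 14.5 kcal/mol at ωB97X-D/def2-SVP.

What of the step as a whole, from the separated reactants to the relaxed product? The calculation assigns it a -78.9 kcal/mol reaction energy between the separate, relaxed molecules of the two sides, in electronic energy at B3LYP-D3(BJ)/def2-SVP in the gas phase. Next in the same order of levels stand a -70.4 kcal/mol reaction energy between the separate, relaxed molecules of the two sides, in electronic energy at B3LYP/def2-SVP//B3LYP-D3(BJ)/def2-SVP in the gas phase and a -82.3 kcal/mol reaction energy between the separate, relaxed molecules of the two sides, in electronic energy at B3LYP-D3(BJ)/6-31G(d)//B3LYP-D3(BJ)/def2-SVP in the gas phase. Then come a -82.1 kcal/mol reaction energy between the separate, relaxed molecules of the two sides, in electronic energy at ωB97M-V/def2-TZVP//B3LYP-D3(BJ)/def2-SVP in the gas phase and a -79.2 kcal/mol reaction energy between the separate, relaxed molecules of the two sides, in electronic energy at ωB97X-D/6-311+G(d,p)//B3LYP-D3(BJ)/def2-SVP in the gas phase. The sixth level has a -85.3 kcal/mol reaction energy between the separate, relaxed molecules of the two sides, in electronic energy at ωB97X-D/def2-SVP//B3LYP-D3(BJ)/def2-SVP in the gas phase.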